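`CS[c:2]1o[cH:7][cH:3][cH:6]1.CO/[CH:9]=[CH:8]/C#N`

On seeing the structures, the forecaster thought of a cycloaddition in which a five-membered ring with one oxygen supplies four carbons and an alkene supplies two. The drawn structures show what has to happen. C2 carries the methylthio group, C9 the methoxy group and C8 the cyano group. C2-C9 forms and C7-C8 forms, and the reacting atoms close a ring of six atoms at the transition state, which has the endo shape. Within the ring of the first molecule, C2-C6 drops to a single bond, C3-C7 drops to a single bond, and C6-C3 rises to a double bond. In the alkene, C9-C8 drops to a single bond. The product is `CO[C@H:9]1[C@H:8](C#N)[C@@H:7]2[CH:3]=[CH:6][C@@:2]1(SC)O2`, a bicyclic frame with an oxygen bridge.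

The forecaster reasoned that the oxygen ring would be a reluctant four-carbon partner, so that the barrier should lie above that of an open-chain diene. It reasoned that the methoxy group would feed electron density into the same double bond from which the cyano group draws it, and that this should push the barrier up further. The forecaster thought that the methylthio group would help somewhat. It also expected the meeting of two substituted carbons at one forming bond to cost something. On the lengths, the forecaster argued that C9 should be the site where bonding advances, while the bond at C8 should trail. The forecaster judged that the two substituents meeting at the other bond would work against this, so that the difference between the two lengths should stay small. The bond at C2 was expected to be the shorter of the two. The forecaster concluded that the transition state should sit midway along the path.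

To name the molecules, partner A is `CS[c:2]1[cH:6][cH:3][cH:7]o1`, which bears C2, C3, C6 and C7, and partner B is `CO/[CH:9]=[CH:8]/C#N`, which bears C8 and C9. The geometry of the saddle point comes before any energy. In the optimised structure one finds C2-C9 measuring 2.09 Å at the transition state; the forecast of 2.22 Å for C2-C9 is 0.13 Å longer than the calculated value and counts as a hit. The second forming bond appears with C7-C8 measuring 2.07 Å. For this bond, the forecast of 2.38 Å for C7-C8 is 0.31 Å longer than the calculated value. The vibration that carries the system over the saddle point has a single imaginary frequency of 573i cm-1.

How far have the bonds come at this point? A convention is needed here: by bond order is meant the Wiberg bond order in the IAO basis, by charge the IAO charge, at B3LYP-D3(BJ)/def2-SVP. Among the forming bonds, the bond order of C2-C9 at the transition state, 0.46, and that of C7-C8, 0.46, are about the same. The carbon skeleton of partner A shows a C6-C3 bond order of 1.63 at the transition state and a C2-C6 bond order of 1.21, and partner B shows a C9-C8 bond order of 1.24. As a share of the whole change, the two forming bonds have made 50% of their change in bond order on average. The calculation also yields a synchronicity of 0.99 at the transition state. On the position of the saddle point along the path, the blind forecast that the transition state would be central holds: the transition state is central.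

Electrons move between the two molecules as well: partner A has given up 0.12 e of charge at the transition state. The frontier orbitals give the direction its background, since the gap from the HOMO of partner B to the LUMO of partner A at B3LYP-D3(BJ)/def2-SVP, 7.3 eV, is larger than the gap from the HOMO of partner A to the LUMO of partner B at B3LYP-D3(BJ)/def2-SVP, 4.5 eV.

The energies remain. Their convention is this: the level is ωB97M-V/def2-TZVP//B3LYP-D3(BJ)/def2-SVP in the gas phase and the energies are given in electronic energy, unless something else is named; a barrier is counted from the separated molecules. Bending the two molecules into their shapes at the saddle point has a price, and the electronic distortion energy of partner A at B3LYP-D3(BJ)/def2-SVP in the gas phase, 28.6 kcal/mol, is larger than that of partner B, 21.9 kcal/mol. Against this stands an electronic interaction energy of -26.4 kcal/mol between the two distorted partners at the transition state at B3LYP-D3(BJ)/def2-SVP in the gas phase. The product side is reached with a reaction energy in electronic energy between the separate, relaxed molecules of the two sides at ωB97M-V/def2-TZVP//B3LYP-D3(BJ)/def2-SVP in the gas phase that comes to -8.0 kcal/mol. A continuum of toluene was also tried, and going from the gas phase to the SMD (solvation model based on density) continuum model of toluene at B3LYP-D3(BJ)/def2-SVP, in electronic energy, raises the barrier, counted from the separated molecules, by 1.5 kcal/mol. The height of the saddle point itself is a barrier in electronic energy above the separated molecules at ωB97M-V/def2-TZVP//B3LYP-D3(BJ)/def2-SVP in the gas phase that comes to 27.8 kcal/mol. The blind forecast of 24.0 kcal/mol for the barrier in electronic energy above the separated molecules at ωB97M-V/def2-TZVP//B3LYP-D3(BJ)/def2-SVP in the gas phase lies 3.8 kcal/mol under the calculated value.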